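The bond to be made in `CO[C:4]([O:9][C@H:6](C(F)(F)F)[CH:1]=[CH2:5])=[CH2:3]>>CO[C:4](=[O:9])[CH2:3][CH2:5]/[CH:1]=[CH:6]\C(F)(F)F` is C3-C5. The bond to be broken is O9-C6. The step drawn here, read from left to right, is a Claisen-type [3,3]-sigmatropic rearrangement of an allyl vinyl or allyl aryl ether, sulfide or amine. The reactant `[CH2:5]=[CH:1][C@H:6]([O:9][C:4](=[CH2:3])OC)C(F)(F)F` is an ether in which O9 joins two carbon chains. On one side of O9 stands C4, which carries a methoxy group and is double-bonded to the methylene end C3. On the other side stands C6, a stereocentre drawn in one configuration, which bears a hydrogen, a trifluoromethyl group and a vinyl group made up of C1 and the methylene end C5. The product `CO[C:4](=[O:9])[CH2:3][CH2:5]/[CH:1]=[CH:6]\C(F)(F)F` is a methyl ester. C4-O9 rises to a double bond, the carbonyl of the ester group, and C3-C4 drops to a single bond. C6-C1 rises to a double bond and C1-C5 drops to a single bond. C3 and C5 are now two adjacent methylene groups in the chain that links C4 to C1. C6 has become an alkene carbon and is a stereocentre no longer. The new alkene is drawn cis, with C5 on C1 and the trifluoromethyl group on C6 on the same side of it. A solvent model enters by single points alone, on the geometries optimised in the gas phase; every barrier here is an electronic energy at B3LYP-D3(BJ)/def2-SVP; barriers are heights above the reactant at its lowest located minimum. This step has a barrier of 20.9 kcal/mol in the gas phase and one of 21.3 kcal/mol in a conductor-like polarizable continuum model of acetonitrile, and the shift is +0.4 kcal/mol. In the class as counted, 2,229 steps, the shifts centre on a median of -1.2 kcal/mol, with eight of ten inside -2.1 kcal/mol to -0.2 kcal/mol; this step is one of the counted; it lies above that span. When a further step of the class is taken up, its barrier in the gas phase less 1.2 kcal/mol stands for the one in the conductor-like model of acetonitrile; the margin that goes with the estimate is 1.0 kcal/mol, the farthest that the span runs from its median; the margin speaks of the shift alone and leaves open whether the continuum model is right; at 1.0 kcal/mol the margin is over half of the median's 1.2 kcal/mol: the rule says which way the barrier shifts rather than how far. On the present step 20.9 kcal/mol less 1.2 kcal/mol comes out at 19.7 kcal/mol; the barrier computed in the conductor-like model of acetonitrile is 21.3 kcal/mol; the gap, 1.6 kcal/mol, lies outside the margin; had nothing been taken off, only 0.4 kcal/mol would lie between the two: this step is served better without the rule.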